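The forecaster thought of a four-membered ring at first sight of the two structures. Drawn out, the step is `C[C:9](C)=[C:1]=O.Cl[C:4]#[CH:8]>>C[C:9]1(C)[C:1](=O)[C:4](Cl)=[CH:8]1`. The step drawn here, read from left to right, is a [2+2] cycloaddition of a ketene with an alkyne to a cyclobutenone. Partner A is `C[C:9](C)=[C:1]=O`, which bears C1 and C9, and partner B is `[CH:8]#[C:4]Cl`, which bears C4 and C8.

The chlorine sits on C4, the hydrogen on C8, and both methyl groups on C9. Two bonds must form, C1-C4 and C9-C8. In the drawing, C9-C1 is double on the left and single on the right, and C4-C8 is triple on the left and double on the right.

What should the new bonds look like at the saddle point? The forecaster reasoned that C1 would be strongly electrophilic, placed between the carbonyl oxygen and C9. It reasoned that the alkyne pi system would attack C1. The forecaster thought the chlorine would polarize the triple bond and suit C4 for bonding to C1, but was probably mistaken about the direction, since the chlorine's lone-pair donation should make C8 the more nucleophilic end. It expected C9-C8 to close only as C9 pyramidalized and the ring twisted shut. One short forming bond and one long one should therefore stand at the transition state. The forecaster concluded from the average of the two bonds that the transition state would be central.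

What of the height of the barrier? The forecaster thought the two methyl groups would lower it. It judged that alkynes would be poorer partners for ketenes than alkenes, since the triple bond should be less polarizable. It expected these two effects to set the height of the barrier.

How high is the climb, then? Energies are given in electronic energy with zero-point energy at ωB97M-V/def2-TZVP//B3LYP-D3(BJ)/def2-SVP in the gas phase, unless something else is named, and a barrier is counted from the complex of the two partners. The overall step comes out with a -44.5 kcal/mol reaction energy in electronic energy with zero-point energy between the minima at the two ends of the path at ωB97M-V/def2-TZVP//B3LYP-D3(BJ)/def2-SVP in the gas phase. For the climb, the calculation gives a barrier of 33.0 kcal/mol in electronic energy with zero-point energy above the complex of the two partners at ωB97M-V/def2-TZVP//B3LYP-D3(BJ)/def2-SVP in the gas phase. The blind forecast of 27.0 kcal/mol for the barrier in electronic energy with zero-point energy above the complex of the two partners at ωB97M-V/def2-TZVP//B3LYP-D3(BJ)/def2-SVP in the gas phase lies 6.0 kcal/mol under the calculated value.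

What do the two forming bonds measure at the saddle point? The optimised structure has C1-C4 measuring 1.79 Å at the transition state. The forecast of 1.85 Å for C1-C4 is 0.06 Å longer than the calculated value and counts as a hit. The other new bond comes in with C9-C8 measuring 2.91 Å. The forecast of 2.45 Å for C9-C8 is 0.46 Å shorter than the calculated value. The finished ring has C1-C4 measuring 1.50 Å at the product end of the path and C9-C8 measuring 1.54 Å.

Which orbitals face each other across the partners? Partner A brings the HOMO of partner A at -5.9 eV at B3LYP-D3(BJ)/def2-SVP and the LUMO of partner A at -0.8 eV at B3LYP-D3(BJ)/def2-SVP. Partner B brings the HOMO of partner B at -7.5 eV at B3LYP-D3(BJ)/def2-SVP and the LUMO of partner B at 0.9 eV at B3LYP-D3(BJ)/def2-SVP. Across the pair, the gap from the HOMO of partner A to the LUMO of partner B at B3LYP-D3(BJ)/def2-SVP, 6.9 eV, and the gap from the HOMO of partner B to the LUMO of partner A at B3LYP-D3(BJ)/def2-SVP, 6.7 eV, are about the same.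

Does charge pass between the partners? Bond orders are Wiberg bond orders in the IAO basis and charges are IAO charges, at B3LYP-D3(BJ)/def2-SVP. Partner A has taken up 0.11 e of charge at the transition state, and partner B has given up 0.11 e of charge at the transition state. On partner A, the calculation has C1 with a charge of 0.41 e at the reactant end of the path and C1 with a charge of 0.32 e at the transition state. Its other reacting atom is C9 with a charge of -0.18 e at the reactant end of the path and C9 with a charge of -0.07 e at the transition state. On partner B stand C4 with a charge of -0.11 e at the reactant end of the path and C4 with a charge of -0.05 e at the transition state, and then C8 with a charge of -0.22 e at the reactant end of the path and C8 with a charge of -0.15 e at the transition state.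

How far have the bonds come? The forming pair carries a bond order of 0.49 for C1-C4 and a bond order of 0.16 for C9-C8. The two old multiple bonds stand at a bond order of 1.45 for C9-C1 and a bond order of 2.30 for C4-C8. C1-C4 has made 49% of its change in bond order, and C9-C8 has made 16% of its change in bond order. The saddle point has a single imaginary frequency of 443i cm-1. Of the stretching of the two forming bonds in the imaginary mode, C1-C4 makes up 100%. As for the sequence, along the path C1-C4 changes before C9-C8. The path runs in two stages through a single transition state, with no minimum between them. The two forming bonds have made 33% of their change in bond order on average at the transition state.

Where on the path does the saddle point stand? The blind forecast that the transition state would be central does not hold: the transition state is early.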